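What could be seen before any number existed? The forecaster had the reaction `C/[C:7](N)=[CH:3]\[C@H:6](N)[CH:2]=O>>C[C@:7](N)([CH:2]=O)/[CH:3]=[CH:6]/N`, the list of bonds that change, and the method to be used; it had no geometry of the saddle point and no energy. The drawn structures say this much. In the reactant `C/[C:7](N)=[CH:3]\[C@H:6](N)[CH:2]=O` the formyl carbon C2 sits on C6. In the product `C[C@:7](N)([CH:2]=O)/[CH:3]=[CH:6]/N` it sits on C7. Between the two pictures C7-C2 forms and C6-C2 breaks, while C7-C3 drops to a single bond and C6-C3 rises to a double bond. The four reacting atoms C2, C6, C3 and C7 make a ring of four at the transition state.

What would have to be known to name a barrier? The forecaster reasoned that a shift of this kind over three carbons is orbitally awkward, so that the transition state should have both changing bonds stretched. It thought that the carbonyl group could take up odd-electron density, and that the two amino groups would stabilise the three-carbon frame left behind. The barrier should, in the forecaster's view, be brought down by this but remain costly. The forecaster judged the two sides to be close in energy, so it expected a central transition state. It also expected the breaking bond to be the shorter of the two, because it thought C7 harder to approach.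

Where does C2 stand at the saddle point? The calculation gives lengths of 2.05 Å for C7-C2 and 2.07 Å for C6-C2 at the transition state. How much bonding is in those two contacts? A convention comes in here: bond orders are Wiberg bond orders in the IAO basis and charges are IAO charges, at B3LYP-D3(BJ)/def2-SVP on the data set's geometries. On that scale the calculation gives a C7-C2 bond order of 0.41 at the transition state and a C6-C2 bond order of 0.40. The three-carbon frame shows a C6-C3 bond order of 1.26 and a C7-C3 bond order of 1.21. On how far each of the two changing bonds has come: C7-C2 stands at 42% of its change in bond order, and C6-C2 stands at 60% of its change in bond order. For the pair as a whole, on average the two forming and breaking bonds stand at 51% of their change in bond order.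

How high is it, and by whose reckoning? For the energies, what follows is electronic energy at B3LYP-D3/TZVP in the gas phase wherever nothing else is named, with each barrier counted from the reactant as the data set optimised it on its own. The energies are the RGD1 data set's own, at B3LYP-D3/TZVP; the set assigned the saddle point to this reaction with a trained classifier and reports no path followed from it at a DFT level; bond orders and charges are ours, at B3LYP-D3(BJ)/def2-SVP on the data set's geometries. The calculation gives a barrier in electronic energy at B3LYP-D3/TZVP in the gas phase (above the reactant as the data set optimised it on its own) that comes to 65.4 kcal/mol. What separates the two sides? The calculation gives a -0.3 kcal/mol reaction energy in electronic energy at B3LYP-D3/TZVP in the gas phase (between the molecules of the two sides, each as the data set optimised it on its own). For the way back it gives a reverse barrier in electronic energy at B3LYP-D3/TZVP in the gas phase (above the product as the data set optimised it on its own) that comes to 65.7 kcal/mol.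

Now the items, one at a time. On the forming bond: the blind forecast of 2.30 Å for C7-C2 at the transition state is 0.25 Å longer than the calculated value. On the breaking bond: the forecast of 2.15 Å for C6-C2 is 0.08 Å longer than the calculated value and counts as a hit. On the place of the saddle point: the blind forecast that the transition state would be central holds: the saddle point is central. On the height: the blind forecast of 38.0 kcal/mol for the barrier in electronic energy at B3LYP-D3/TZVP in the gas phase (above the reactant as the data set optimised it on its own) lies 27.4 kcal/mol under the calculated value.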